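Notes to self on one radical step. The forecaster could see the structures, the bonds that change and what was asked, and it could see no number from the calculation.

The reaction as drawn: `C([C@@H](C(=O)N[C@H]1CCCN[N:1](C1=O)[CH2:9])S)c1ccccc1.C([CH:3]=[CH2:6])#N>>[CH2:9]([CH2:6][CH:3]C#N)[N:1]1NCCC[C@H](NC([C@@H](S)Cc2ccccc2)=O)C1=O`.

The change drawn is an addition of a carbon radical to an alkene that bears an acceptor group.

Reading the drawing: the substrate carries a seven-membered ring with two adjacent nitrogens. N1 bears the methylene carbon C9 and the ring carbonyl. The acrylonitrile has the cyano group on C3, and C6 is its terminal carbon. C9-C6 forms, C6-C3 turns into a single bond, and the product carries its radical at C3.

From the drawing alone, the forecaster reasoned that a strong carbon-carbon sigma bond in place of a pi bond should make the step clearly exothermic, and that the cyano group should delocalize the new radical at C3. It concluded that the transition state should be early, with the forming bond long. The forecaster thought that the lone pair on N1 would make the radical at C9 nucleophilic, although sharing with the ring carbonyl should weaken that donation. It expected the cyano group to lower the acceptor orbital of the alkene, with partial charge flowing from the radical fragment into the alkene. That polar match should put the barrier slightly below that of a simple alkyl radical adding to an unactivated alkene. The forecaster assumed that the large substrate would bind the acrylonitrile through dipolar and dispersion contacts. It reasoned that some of this contact would be lost at the transition state, which would add to the barrier. The forecaster concluded with one figure for the barrier, and it expected one length for C9-C6 in the transition state from the early character and the polar help.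

Now the calculation, and first a note on conventions: gas-phase electronic energy is meant, counted from the complex of the two partners. The origin of both energies and geometries is a neural network potential named OrbMol v2.

This step has a barrier that comes to 7.5 kcal/mol. The blind forecast of 6.5 kcal/mol for the barrier lies 1.0 kcal/mol under the calculated value. A single conformer and arrangement of the partners was followed, and a lower one is not ruled out.

Next comes a -20.6 kcal/mol reaction energy between the two end minima.

Now the geometry, bond by bond. For the alkene bond of the acrylonitrile, the calculation finds a C6-C3 distance of 1.33 Å at the path's start, C6-C3 at 1.36 Å at the saddle and C6-C3 at 1.49 Å at the product end of the path. The bond from the ring nitrogen to the methylene carbon comes with N1-C9 at 1.37 Å at the reactant end, N1-C9 at 1.37 Å in the transition structure and N1-C9 at 1.45 Å at the path's product end.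

That leaves the new bond, which appears with a C9-C6 distance of 1.54 Å at the product end. The transition state shows a C9-C6 length of 2.29 Å at the saddle. The forecast of 2.30 Å for C9-C6 is 0.01 Å longer than the calculated value. The potential imitates ωB97M-V/def2-TZVPD.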